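Notes to self, one swap in a ring closure. The two reactants are `[CH2:6]=[CH:3]/[CH:1]=[CH:4]\[C:5](=[CH2:7])c1ccc(Br)cc1`, the 4-bromophenyl member, and `[CH2:6]=[CH:3]/[CH:1]=[CH:4]\[C:5](=[CH2:7])Oc1ccccc1`, the phenoxy member. In both, the varied group sits on C5, an inner carbon of the chain. In the phenoxy member an oxygen is the atom attached to C5; in the 4-bromophenyl member a ring carbon is.

C7 is the methylene end on C5, and C6 is the methylene end at the other end of the chain. C6-C7 forms, and that closes the ring. So the group is on the atom next to C7, and it is on neither of the two atoms that meet. C5 still has its own bonds changed: C5-C7 drops to a single bond and C4-C5 rises to a double bond. Along the rest of the chain, C1-C4 drops to a single bond, C3-C1 rises to a double bond and C6-C3 drops to a single bond.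

From the structures alone, the forecaster expected the 4-bromophenyl group to be roughly neutral. It reasoned that the aryl ring would stay conjugated on both sides of the reaction. The phenoxy group was expected to act differently. The forecaster reasoned that oxygen lone pairs would push electron density onto C7, the terminus that must bond. The forecaster argued that this extra density should ease the closure. It concluded that the phenoxy member would have the lower barrier, and it guessed a size for the gap.

Conventions: barriers are counted from the reactant at its lowest located minimum; unless something else is named they are given in electronic energy, in the gas phase, at ωB97M-V/def2-TZVP//B3LYP-D3(BJ)/def2-SVP. On direction, the blind forecast that the phenoxy member would have the lower barrier does not hold: the barrier in electronic energy above the reactant at its lowest located minimum at ωB97M-V/def2-TZVP//B3LYP-D3(BJ)/def2-SVP in the gas phase for the phenoxy member, 29.3 kcal/mol, is higher than that for the 4-bromophenyl member, 27.0 kcal/mol. The blind forecast of 2.0 kcal/mol for the gap by which the phenoxy member would lie below the other, both barriers taken in electronic energy above the reactant at its lowest located minimum at ωB97M-V/def2-TZVP//B3LYP-D3(BJ)/def2-SVP in the gas phase, came out 4.3 kcal/mol too large.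

In the calculation, the barrier in electronic energy above the reactant at its lowest located minimum at ωB97M-V/def2-TZVP//B3LYP-D3(BJ)/def2-SVP in the gas phase of the 4-bromophenyl member lies 2.3 kcal/mol below that of the phenoxy member.

Now the two transition states, bond by bond. The bond to ask about is C6-C7, the new one, at the carbon beside the group. C6-C7 at the transition state of the phenoxy member, 2.27 Å, and that bond at the transition state of the 4-bromophenyl member, 2.27 Å, are about the same.

Next, the step as a whole. A note on the scheme: the bond orders are of Wiberg's kind, in the IAO basis, at B3LYP-D3(BJ)/def2-SVP. The transition state is central in both members.

And where does each step end? The 4-bromophenyl member comes to a reaction energy for the 4-bromophenyl member of -22.7 kcal/mol in electronic energy between the separate, relaxed molecules of the two sides at ωB97M-V/def2-TZVP//B3LYP-D3(BJ)/def2-SVP in the gas phase. The phenoxy member comes to a reaction energy for the phenoxy member of -21.7 kcal/mol in electronic energy between the separate, relaxed molecules of the two sides at ωB97M-V/def2-TZVP//B3LYP-D3(BJ)/def2-SVP in the gas phase.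

Also worth keeping: the barrier in electronic energy above the reactant at its lowest located minimum at B3LYP-D3(BJ)/def2-SVP in the gas phase for the phenoxy member, 26.9 kcal/mol, is higher than that for the 4-bromophenyl member, 24.0 kcal/mol.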